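In `N#Cc1cccc([C:5]([CH2:1][CH2:8][CH:2]=[CH2:7])=[CH2:4])c1>>N#Cc1cccc([C:5](=[CH2:1])[CH2:4][CH2:7][CH:2]=[CH2:8])c1`, the only substituent other than hydrogen on the six carbons in play is the benzene ring on C5, and that ring carries a cyano group meta to the link. C5 is double-bonded to the methylene end C4 and single-bonded to C1. C1 is joined to C8, C8 to C2, and C2 is double-bonded to the methylene end C7. Across the arrow, C7-C4 forms and C8-C1 breaks. C1-C5 rises to a double bond and C2-C8 rises to a double bond, while C7-C2 drops to a single bond and C5-C4 drops to a single bond.

The step drawn here, read from left to right, is a Cope rearrangement. The molecules on the two sides of this step are the same, though atoms have changed places: the step is degenerate.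

From these structures the forecaster reasoned that the ring on C5 would spread out radical character building at that carbon. It expected that help to make the barrier somewhat lower than in the unsubstituted parent hydrocarbon. The forecaster pictured the breaking C8-C1 bond running slightly ahead of the forming C7-C4 bond along the path. The forecaster reasoned that a step with no net energy change should have a central transition state. It expected both bond changes to happen in one event through one transition state.

Now for the calculation. What follows is electronic energy at B3LYP-D3(BJ)/def2-SVP in the gas phase, with each barrier counted from the minimum at the reactant end of the path, wherever nothing else is named. Charges are IAO charges and bond orders are Wiberg bond orders in the IAO basis.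

To follow the path, look at C7-C4 and C8-C1: once 1% of the stretch of the path in which the bonds change lies behind, the electronic energy at B3LYP-D3(BJ)/def2-SVP in the gas phase has come to 10.2 kcal/mol above the minimum at the reactant end of the path; C7-C4 measures 2.60 Å (bond order 0.06), C8-C1 measures 1.58 Å (0.95).

Where does the transition state lie? The transition state is reached at 50% of the stretch of the path in which the bonds change. What do C7-C4 and C8-C1 look like there? Once 50% of the stretch of the path in which the bonds change lies behind, the electronic energy at B3LYP-D3(BJ)/def2-SVP in the gas phase has come to 29.8 kcal/mol above the minimum at the reactant end of the path; C7-C4 measures 1.79 Å (bond order 0.68), C8-C1 measures 1.78 Å (0.68). The blind forecast that the transition state would be central holds: the two forming and breaking bonds have made 50% of their change in bond order at the transition state, on average: by that measure (under 40% early, over 60% late) it is central; where it lies on the way, in per cent of the stretch, is another measure.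

Do the two bonds change together or one after the other? C7-C4 is half changed at 40% of the stretch of the path in which the bonds change, while C8-C1 is half changed at 60% of that stretch. On the sequence, the blind forecast that C8-C1 would change before C7-C4 along the path does not hold: along the path C8-C1 lags behind C7-C4. As for the profile, the forecast that the path would run in one stage holds: the path has a single stage.

How high is the pass? The climb comes out as a 36.4 kcal/mol barrier at ωB97M-V/def2-TZVP//B3LYP-D3(BJ)/def2-SVP in the gas phase, in electronic energy, above the minimum at the reactant end of the path. Beside it stands a 29.8 kcal/mol barrier at B3LYP-D3(BJ)/def2-SVP in the gas phase, in electronic energy, above the minimum at the reactant end of the path. The blind forecast of 30.0 kcal/mol for the barrier in electronic energy above the minimum at the reactant end of the path at B3LYP-D3(BJ)/def2-SVP in the gas phase lies 0.2 kcal/mol over the calculated value and counts as a hit.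

On the other side of the transition state, the bonds to read are again C7-C4 and C8-C1: once 98% of the stretch of the path in which the bonds change lies behind, the electronic energy at B3LYP-D3(BJ)/def2-SVP in the gas phase has come to 10.7 kcal/mol above the minimum at the reactant end of the path; C7-C4 measures 1.58 Å (bond order 0.95), C8-C1 measures 2.59 Å (0.06).

From the point at 98% of that stretch the energy has 10.7 kcal/mol yet to fall to the minimum at the product end of the path. The calculation closes with a 0.0 kcal/mol reaction energy at B3LYP-D3(BJ)/def2-SVP in the gas phase, in electronic energy, between the minima at the two ends of the path.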